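Student: My notes give several values for the barrier of one step, so which of them is "the barrier"?

Tutor: Let's take it slowly. Start with the ring in which the bonds change, five reacting atoms in all, and keep the step as drawn in view: `[CH:6]#[N+:5][NH-:3].C[C:7](C1OCCO1)=[CH2:4]>>C[C@:7]1(C2OCCO2)[CH:6]=[N:5][NH:3][CH2:4]1`. As drawn, from left to right, this step is a 1,3-dipolar cycloaddition of a nitrile imine to an alkene.

Now read the structures. On the left, C6, N5 and N3 form a chain of three atoms, with a positive formal charge on N5 and a negative one on N3. In the other reactant, C4 is the methylene end of a carbon-carbon double bond. C7, the other end, carries a methyl group and a ring holding two oxygen atoms. Two bonds form, C6-C7 and N3-C4, and the ring closes. C7-C4 drops to a single bond. C6 is triply bonded to N5 on the left and doubly bonded to it on the right.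

Between these two ends lies the saddle point, and your question is really about how its height gets quoted. How high does it stand above the separated molecules? How far does that figure move when the structures stay put and another method supplies the energy? What does a continuum solvent do to it? And where does the step lead?

Let's fix a convention for the height: here the level is ωB97M-V/def2-TZVP//B3LYP-D3(BJ)/def2-SVP in the gas phase, energies are told in electronic energy and a barrier is measured from the separated molecules, save where something else is named. For the saddle point of this step, the calculation arrives at an 8.4 kcal/mol barrier in electronic energy above the separated molecules at ωB97M-V/def2-TZVP//B3LYP-D3(BJ)/def2-SVP in the gas phase.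

That is one value your notes may hold. Now keep the geometries still and change only the method behind the energy. Keeping the structures of the saddle point and of the minima on both sides as B3LYP-D3(BJ)/def2-SVP gave them, the barrier in electronic energy above the separated molecules in the gas phase is 5.3 kcal/mol at B3LYP-D3(BJ)/def2-SVP, 10.7 kcal/mol at B3LYP/6-31G(d), 8.0 kcal/mol at B3LYP-D3(BJ)/def2-TZVP, 6.9 kcal/mol at PBE0-D3(BJ)/def2-TZVP and 8.4 kcal/mol at ωB97M-V/def2-TZVP.

The method that produced the geometries serves as the reference for three shifts. The first comes with the basis set named here: set against B3LYP-D3(BJ)/def2-SVP, B3LYP/6-31G(d)//B3LYP-D3(BJ)/def2-SVP raises the barrier, counted from the separated molecules, by 5.4 kcal/mol (this shift includes the effect of dropping the dispersion correction); both barriers are in electronic energy in the gas phase. The second concerns the same functional with dispersion included: set against B3LYP-D3(BJ)/def2-SVP, B3LYP-D3(BJ)/def2-TZVP//B3LYP-D3(BJ)/def2-SVP raises the barrier, counted from the separated molecules, by 2.7 kcal/mol; both barriers are in electronic energy in the gas phase. The third brings in another functional: set against B3LYP-D3(BJ)/def2-SVP, PBE0-D3(BJ)/def2-TZVP//B3LYP-D3(BJ)/def2-SVP raises the barrier, counted from the separated molecules, by 1.6 kcal/mol; both barriers are in electronic energy in the gas phase.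

The medium comes last, with two solvents, each through two continuum models. Take the first solvent: at B3LYP-D3(BJ)/def2-SVP, in electronic energy, a conductor-like polarizable continuum model of acetonitrile in place of the gas phase raises the barrier, counted from the separated molecules, by 2.7 kcal/mol. Its second model gives this: at B3LYP-D3(BJ)/def2-SVP, in electronic energy, the SMD (solvation model based on density) continuum model of acetonitrile in place of the gas phase raises the barrier, counted from the separated molecules, by 1.7 kcal/mol. Turn to the other solvent: at B3LYP-D3(BJ)/def2-SVP, in electronic energy, a conductor-like polarizable continuum model of toluene in place of the gas phase raises the barrier, counted from the separated molecules, by 1.5 kcal/mol. Its second model completes the set: at B3LYP-D3(BJ)/def2-SVP, in electronic energy, the SMD (solvation model based on density) continuum model of toluene in place of the gas phase moves the barrier, counted from the separated molecules, by 0.6 kcal/mol: the two values count as about the same.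

Finally, look at where the step leads. The step has a reaction energy of -54.5 kcal/mol in electronic energy between the minima at the two ends of the path at B3LYP-D3(BJ)/def2-SVP in the gas phase. The step has a reaction energy of -62.3 kcal/mol in electronic energy between the minima at the two ends of the path at ωB97M-V/def2-TZVP//B3LYP-D3(BJ)/def2-SVP in the gas phase.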